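The drawn reaction comes first: `[CH2:4](OC)CN(N)c1oc2ccc(C(F)(F)F)cc2n1.O=C1c2c(C(=O)[N:9]1[O:7])cccc2>>c1c(cc2nc(oc2c1)N(N)C[CH:4]OC)C(F)(F)F.c1ccc2C(=O)[N:9](C(=O)c2c1)[OH:7]`. On the left, C4 carries H4 and the methoxy oxygen, and O7 is bonded to N9 of the phthalimide ring and bears no hydrogen. On the right, the former H4 is bonded to O7 and has left C4. The drawing shows a hydrogen atom transfer to the phthalimide N-oxyl radical. What has to be known? How high the climb is, and how far C4-H4 and H4-O7 have changed at the saddle point.

The forecaster was given the structures, the changing bonds, the method and the questions, and no number. The forecaster reasoned that the oxygen lone pair next to C4 would weaken the bond to H4. It expected the new bond to H4 to be somewhat weaker than the one broken, so the step should be mildly endothermic. The forecaster judged that the electrophilic oxyl oxygen would draw partial positive charge onto C4, with the methoxy oxygen supporting it. The forecaster thought the electron-poor benzoxazole with its trifluoromethyl group would disfavour that charge and raise the barrier a little. Contacts holding the two partners together would have to be partly lost, and that loss should add to the climb. The forecaster inferred a figure for the barrier from these points. Because the step should be endothermic, the transition state was expected to be slightly late. H4 should sit past the centre between C4 and O7, with C4-H4 stretched and H4-O7 shortened.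

What do the energies say? Gas-phase electronic energy is meant, measured from the complex of both partners. The energies and geometries stem from a neural network potential named OrbMol v2. The potential stands in for ωB97M-V with def2-TZVPD. Every electronic energy carries a correction from a small network trained on like steps at the potential's target DFT level. This step carries a 13.4 kcal/mol reaction energy between the path's two minima, where the products stay together as one complex. And how high is the saddle point between those minima? The calculation shows a 24.2 kcal/mol barrier. The blind guess of 15.0 kcal/mol for the barrier came out 9.2 kcal/mol too low. One conformer and arrangement of the partners was followed, and a lower one is not ruled out.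

Now the distances. Which lengths describe the oxyl side? N9-O7 has N9-O7 of length 1.25 Å at the start of the path, an N9-O7 distance of 1.33 Å at the saddle and an N9-O7 distance of 1.37 Å at the product end of the path. What is C4-H4 to be measured against? The substrate has C4-H4 measuring 1.10 Å at the path's start. Beside it stands a C4-H4 distance of 1.29 Å in the transition structure. The forecast of 1.30 Å for C4-H4 came out 0.01 Å too long. And what of H4-O7? Its reference is an H4-O7 distance of 0.99 Å at the product end of the path, and the optimised saddle point has H4-O7 at 1.27 Å in the transition state. The forecast of 1.20 Å for H4-O7 proved 0.07 Å too short. Electronic energies contain no zero-point energy, while a hydrogen moves in this step.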